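Let us start with what is drawn on the board. The ketene `C[C:5](Cl)=[C:8]=O` has two carbons that matter to us: C5, which carries a methyl group and a chlorine, and C8, which sits between C5 and the carbonyl oxygen. The partner `C1C[CH:2]=[CH:7]O1` is a five-membered ring with one oxygen in it and one double bond, C2-C7. C7 is bonded directly to the ring oxygen. C2 is bonded to a methylene group of the ring and has no heteroatom next to it.

Now the fork. In both paths a cyclobutanone ring closes onto the five-membered ring, and what differs is which end of the ketene meets which end of the double bond. On path 1, C8-C2 forms and C5-C7 forms, which gives `C[C@@:5]1(Cl)[C:8](=O)[C@H:2]2CCO[C@H:7]21`, with the carbonyl carbon next to the carbon remote from the ring oxygen. On path 2, C8-C7 forms and C5-C2 forms, which gives `C[C@@:5]1(Cl)[C:8](=O)[C@H:7]2OCC[C@H:2]21`, with the carbonyl carbon attached to the oxygen-bearing carbon. In each case the double bonds C5-C8 and C2-C7 drop to single bonds.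

What would one say from the structures alone? The forecaster reasoned that C8 is the site of the ketene that a nucleophile attacks, and that C5 would take up the developing negative charge. It reasoned that the lone pair of the ring oxygen pushes electron density onto C2, and that C7 could carry positive charge next to that oxygen. The forecaster argued that path 1 pairs C8 with C2 and should leave the positive charge on C7. On path 2 the positive charge would be left at C2, where the forecaster thought no heteroatom could help. The forecaster expected that path 1 would have the lower barrier, and it expected a clear gap between the two.

Before any energy goes on the board, our convention: barriers are counted from the separated molecules; unless something else is named they are given in electronic energy, in the gas phase, at ωB97M-V/def2-TZVP//B3LYP-D3(BJ)/def2-SVP. On the question of which barrier lies where, the blind forecast that path 1 would have the lower barrier holds: the barrier in electronic energy above the separated molecules at ωB97M-V/def2-TZVP//B3LYP-D3(BJ)/def2-SVP in the gas phase on path 1, 4.5 kcal/mol, is lower than that on path 2, 26.4 kcal/mol. The size of the difference is another matter: the blind forecast of 7.0 kcal/mol for the gap by which path 1 would lie below the other, both barriers taken in electronic energy above the separated molecules at ωB97M-V/def2-TZVP//B3LYP-D3(BJ)/def2-SVP in the gas phase, came out 14.9 kcal/mol too small.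

So we write the verdict of the calculation under the two arrows: path 1 is favoured over path 2, of the paths computed, and the barrier in electronic energy above the separated molecules at ωB97M-V/def2-TZVP//B3LYP-D3(BJ)/def2-SVP in the gas phase of path 1 lies 21.9 kcal/mol below that of path 2. On the product side, the reaction energy in electronic energy between the separate, relaxed molecules of the two sides at ωB97M-V/def2-TZVP//B3LYP-D3(BJ)/def2-SVP in the gas phase on path 1, -36.7 kcal/mol, is lower than that on path 2, -30.6 kcal/mol.

Next we walk up to each saddle point and look at the two new bonds. One more convention is needed here: bond orders are Wiberg bond orders in the IAO basis and charges are IAO charges, at B3LYP-D3(BJ)/def2-SVP. The optimised saddle point of path 1 shows lengths of 3.02 Å for C5-C7 and 1.99 Å for C8-C2 at the transition state of path 1. As for the progress of these two bonds, at the transition state of path 1, C5-C7 is less advanced than C8-C2, and the transition state of path 1 is early.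

We turn to path 2 and ask the same things. Its saddle point has lengths of 2.73 Å for C5-C2 and 1.75 Å for C8-C7 at the transition state of path 2. Here too the two bonds differ in progress: at the transition state of path 2, C5-C2 is less advanced than C8-C7. In its place along the path, the transition state of path 2 is central.

Then the charges, atom by atom, with the two saddle points side by side. For the carbonyl carbon of the ketene, the charge on C8 at the transition state of path 2, 0.29 e, and that at the transition state of path 1, 0.29 e, are about the same. On the double bond of the ring, path 1 has C2 with a charge of -0.20 e at the transition state of path 1 and C7 with a charge of 0.17 e. Path 2 has C2 with a charge of -0.09 e at the transition state of path 2 and C7 with a charge of 0.05 e. That leaves the substituted carbon of the ketene, where the charge on C5 at the transition state of path 1, -0.18 e, is more negative than that at the transition state of path 2, -0.09 e.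

Does the charge on C5 go along with the barrier in this pair?

In this pair the lower barrier in electronic energy above the separated molecules at ωB97M-V/def2-TZVP//B3LYP-D3(BJ)/def2-SVP in the gas phase goes with the more negative charge on C5 at the transition state.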